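Student: How high is the barrier for `COC(=O)[C@@]1(CO)C[C@:8]2(C)[N:7]=[CH:6][C@H:1]1[N:2]=[N:3]2>>COC(=O)[C@@]1(CO)C[C:8](C)=[N:7][CH:6]=[CH:1]1.[N:2]#[N:3]`, and what does the transition state of this step look like?

Tutor: The forecaster reasoned at once that the great stability of free dinitrogen should drive this step. Let us begin there too, with the drawing and nothing else. As drawn, from left to right, this step is a retro-Diels-Alder loss of dinitrogen from the bicyclic adduct of an azine and an alkene.

Read the left side slowly. C8 and C1 are the two bridgeheads, and three bridges of two atoms each join them: N7 and C6, then N3 and N2, then a methylene carbon and the quaternary carbon that holds the ester and the hydroxymethyl group. Each of the three rings of the bicycle has six atoms. C8 also carries a methyl group, and C1 carries one hydrogen. N7 is doubly bonded to C6, and N3 is doubly bonded to N2.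

The bonds C8-N3 and N2-C1 break, so the bridge of N3 and N2 leaves as dinitrogen. What stays is a single six-membered ring. In that ring C8-N7 rises to a double bond, C1-C6 rises to a double bond, and C6-N7 drops to a single bond. Keep those changes in mind as we follow the forecast.

The forecaster judged that the two breaking bonds would differ. It reasoned that the lone pair on N7 should ease any electron deficiency developing at C8 while C8-N3 loosened. The forecaster argued that C1 would have no comparable help, and that N2-C1 should be stretched only moderately. The forecaster expected a transition state with C8-N3 stretched much further than N2-C1. The forecaster reasoned that the conjugation gained in the product should push the barrier down somewhat. It then guessed a figure for the barrier and a length for each breaking bond. The forecaster inferred that one bond should be largely broken at the transition state while the other would be only partly loosened and the triple bond of dinitrogen would still be forming. It concluded that the transition state would be central.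

Now to the calculation, and to the height of the climb. What follows is electronic energy at ωB97M-V/def2-TZVP on geometries from B3LYP-D3(BJ)/def2-SVP in the gas phase wherever nothing else is named, with each barrier counted from the reactant at its lowest located minimum. Over the whole step the calculation arrives at a reaction energy in electronic energy between the separate, relaxed molecules of the two sides at ωB97M-V/def2-TZVP//B3LYP-D3(BJ)/def2-SVP in the gas phase that comes to -36.1 kcal/mol.

Continuum models of the surrounding medium come next. Going from the gas phase to the SMD (solvation model based on density) continuum model of toluene at B3LYP-D3(BJ)/def2-SVP, in electronic energy, moves the barrier, counted from the reactant at its lowest located minimum, by 0.7 kcal/mol, which counts as about the same. Going from the gas phase to the SMD (solvation model based on density) continuum model of acetonitrile at B3LYP-D3(BJ)/def2-SVP, in electronic energy, raises the barrier, counted from the reactant at its lowest located minimum, by 1.5 kcal/mol.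

Now for the barrier across several levels of theory. Keeping the structures of the saddle point and of the minima on both sides as B3LYP-D3(BJ)/def2-SVP gave them, the barrier in electronic energy above the reactant at its lowest located minimum in the gas phase is 8.9 kcal/mol at B3LYP-D3(BJ)/def2-SVP, 7.1 kcal/mol at B3LYP-D3(BJ)/def2-TZVP, 10.7 kcal/mol at M06-2X/6-311+G(d,p), 13.6 kcal/mol at ωB97X-D/def2-SVP and 11.7 kcal/mol at ωB97M-V/def2-TZVP. The blind forecast of 30.0 kcal/mol for the barrier in electronic energy above the reactant at its lowest located minimum at ωB97M-V/def2-TZVP//B3LYP-D3(BJ)/def2-SVP in the gas phase was 18.3 kcal/mol too high.

Turn next to the geometry. The intact bicycle has C8-N3 at 1.52 Å at the reactant end of the path and N2-C1 at 1.52 Å. The optimised saddle point has C8-N3 at 1.79 Å at the transition state. The forecast of 2.15 Å for C8-N3 was 0.36 Å too long. The other breaking bond comes with N2-C1 at 1.84 Å. The forecast of 1.80 Å for N2-C1 was 0.04 Å too short, which counts as a hit. N2-C1 at the transition state, 1.84 Å, is longer than C8-N3, 1.79 Å.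

Lengths are one measure, and bond orders are another. Bond orders are Wiberg bond orders in the IAO basis and charges are IAO charges, at B3LYP-D3(BJ)/def2-SVP. The two breaking bonds show a C8-N3 bond order of 0.58 at the transition state and an N2-C1 bond order of 0.58. The ring bonds in play show a C8-N7 bond order of 1.23, a C1-C6 bond order of 1.24 and a C6-N7 bond order of 1.60. The departing pair of nitrogens shows an N3-N2 bond order of 2.32.

What remains is the look of the transition state as a whole. Along the path the bonds change in one stage. N2-C1 and C8-N3 are about equally far along at the transition state. In numbers, C8-N3 has covered 36% of the way to its product bond order at the transition state, and N2-C1 has covered 38% of the way to its product bond order. On average the two breaking bonds stand at 37% of their change in bond order. The blind forecast that the transition state would be central does not hold: the transition state is early.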